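`C[C:4]1(C)[CH:7]=[CH:2][CH:3]=[C:1](c2cccc(F)c2)[S:5]1`

I start with the groups. C4 carries two methyl groups and is bonded to S5. C1, the other neighbour of S5, carries a meta-fluorophenyl ring. C4 also bonds to C7, and C1 bonds to C3. I go round the ring: S5, C1, C3, C2, C7, C4. The ring has six atoms. C7 and C2 share a double bond. C3 and C1 share the other one.

Now the step as drawn: `C[C:4]1(C)[CH:7]=[CH:2][CH:3]=[C:1](c2cccc(F)c2)[S:5]1>>C[C:4](C)=[CH:7]/[CH:2]=[CH:3]\[C:1](c1cccc(F)c1)=[S:5]`.

The step drawn here, read from left to right, is a six-electron ring opening of a 2H-thiopyran, in which the bond from sulfur to the saturated ring carbon breaks, to an open-chain thiocarbonyl compound with a cis middle double bond.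

I read the changes off the drawing. S5-C4 breaks. S5-C1 rises to a double bond. C4-C7 rises to a double bond. C2-C3 rises to a double bond. C7-C2 drops to a single bond. C3-C1 drops to a single bond.

The forecaster reasoned that nothing in the structures pointed to an intermediate. It reasoned that the motion would be concerted, with the old double bonds shifting as S5-C4 breaks. It expected one pericyclic transition state between the two minima, on a path of a single stage. The forecaster argued that sulfur would make only a weak double bond to carbon. It reasoned that the open form would therefore lie above the ring. It concluded that the transition state should be late. The forecaster judged that the barrier would have to pay for a lost carbon-sulfur single bond. It thought that conjugation and the two methyl groups should offset part of that cost.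

I set those thoughts aside and turn to the calculation. Now I walk the path. What follows is electronic energy at B3LYP-D3(BJ)/def2-SVP in the gas phase, with each barrier counted from the minimum at the reactant end of the path, wherever nothing else is named. The bond orders are of Wiberg's kind, in the IAO basis and the charges are IAO charges.

The bond to watch is S5-C4. At 51% of the stretch of the path in which the bonds change, the electronic energy at B3LYP-D3(BJ)/def2-SVP in the gas phase is 22.1 kcal/mol above the minimum at the reactant end of the path, with S5-C4 at 2.46 Å (bond order 0.52).

Where does the transition state lie? 69% of the stretch of the path in which the bonds change lies before the transition state. The blind forecast that the transition state would be late holds: at the transition state the breaking bond stands at 72% of its change in bond order; under 40% counts as early and over 60% as late, so it is late; the per cent of the stretch measures something else, the place on the way.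

I stay on S5-C4. At 75% of the stretch of the path in which the bonds change, the electronic energy at B3LYP-D3(BJ)/def2-SVP in the gas phase is 23.6 kcal/mol above the minimum at the reactant end of the path, with S5-C4 at 2.70 Å (bond order 0.21).

At 75% of that stretch the path is not yet at its end: the energy there lies 7.2 kcal/mol above the minimum at the product end of the path. The calculation gives a 16.4 kcal/mol reaction energy between the minima at the two ends of the path, in electronic energy at B3LYP-D3(BJ)/def2-SVP in the gas phase.

How high is the climb? One answer is a barrier that comes to 31.5 kcal/mol above the minimum at the reactant end of the path, in electronic energy at ωB97M-V/def2-TZVP//B3LYP-D3(BJ)/def2-SVP in the gas phase. The path itself has a barrier that comes to 23.8 kcal/mol above the minimum at the reactant end of the path, in electronic energy at B3LYP-D3(BJ)/def2-SVP in the gas phase. The blind forecast of 28.0 kcal/mol for the barrier in electronic energy above the minimum at the reactant end of the path at B3LYP-D3(BJ)/def2-SVP in the gas phase proved 4.2 kcal/mol too high.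

For the shape of the path, the blind forecast that the path would run in one stage holds: the path has a single stage.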